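The bonds to be made and broken are read from the drawn reaction, `C[C@H:6]1[CH:1]=[C:9](Cl)[CH2:3][N:2]=[N:7]1>>C/[CH:6]=[CH:1]/[C:9](Cl)=[CH2:3].[N:2]#[N:7]`.

As drawn, from left to right, this step is a retro-Diels-Alder loss of dinitrogen from a 3,6-dihydropyridazine to a diene.

Two bonds break, C6-N7 and C3-N2, and the remaining changes lie in bonds between atoms already joined. The reactant is a six-membered ring running C6, C1, C9, C3, N2, N7, with double bonds at C1-C9 and N2-N7. C6 is a stereocentre bearing a methyl group and a hydrogen, C1 bears one hydrogen, C9 bears chlorine, and C3 is a methylene carbon. N2-N7 rises to a triple bond in dinitrogen. C1-C9 drops to a single bond. C6-C1 rises to a double bond, with the methyl group and C9 trans across it. C9-C3 rises to a double bond, ending the open chain in a methylene terminus.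

The zero of every barrier is the reactant at its lowest located minimum; the level is B3LYP-D3(BJ)/def2-SVP throughout, and the kind of energy is electronic; the structures are the gas-phase ones throughout, and a solvent model is laid on them in single-point calculations.

The barrier of this step is 10.3 kcal/mol in a conductor-like polarizable continuum model of acetonitrile, 10.9 kcal/mol in the SMD (solvation model based on density) continuum model of acetonitrile; the shift with the change of model is +0.6 kcal/mol.

Among the steps counted for the class, 345 in all, this change of model moves the barrier by +0.7 kcal/mol in the median; +0.5 kcal/mol to +0.9 kcal/mol covers eight of ten steps; this step belongs to those counted and lies within that span.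

Should a further step of the class come up, its barrier in the conductor-like model of acetonitrile plus 0.7 kcal/mol stands for the one in the SMD model of acetonitrile, plus or minus 0.2 kcal/mol, the span's greatest distance from the median; the margin tells how well the one model's barrier can stand in for the other's, nothing on either model's accuracy.

This step's barrier by the rule is 10.3 kcal/mol plus 0.7 kcal/mol, which is 11.0 kcal/mol; in the SMD model of acetonitrile the calculation finds 10.9 kcal/mol, and that leaves 0.1 kcal/mol, inside the margin; had nothing been added, 0.6 kcal/mol would lie between the two.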